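In `C[Si](C)(C)C[C@@H:9]1[CH:8]=[CH:3][C:4]1=O>>C[Si](C)(C)C/[CH:9]=[CH:8]\[CH:3]=[C:4]=O` the one bond to be broken is C4-C9, and no bond between atoms that were unjoined in the reactant has to be made. The starting molecule is a ketone whose carbonyl carbon stands in a four-membered carbon ring. In that ring, C4 carries the carbonyl oxygen, C3 and C8 are joined by the ring's double bond and each bears one hydrogen, and C9 is the saturated ring carbon, a stereocentre bearing one hydrogen and a methylene group. That methylene group links C9 to a silicon atom carrying three methyl groups, and this arm is the only substituent on the ring apart from the carbonyl oxygen. With the ring open, C4-C3 rises to a double bond, C8-C9 rises to a double bond, and C3-C8 drops to a single bond. The product is an open-chain ketene: C4 now bears the oxygen and C3, with a double bond to each. C9 has lost its stereocentre and bears the silicon-carrying methylene group on the new double bond to C8, drawn in the (Z) form, with that methylene group and C3 on the same side.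

31 reactions that we have computed ourselves make up a card (a summary in numbers, counted over reactions of one class) of this reaction's class: each is, as drawn, an electrocyclic ring opening of a cyclobutenone to a vinylketene; without exception they start from a cyclobutenone with one group or two groups at position 4 and a substituted alkyl group at position 3 or 4; of each the card counts the path that forms the new stereogenic double bond in the (Z) form. Electronic energies throughout, at ωB97M-V/def2-TZVP//B3LYP-D3(BJ)/def2-SVP in the gas phase; barriers are measured from the minimum at the reactant end of the path. The card's median barrier is 30.5 kcal/mol, and eight of ten of its barriers lie between 24.9 kcal/mol and 32.5 kcal/mol. The card checks itself: one member is left out and estimated by the median of the rest, and so each in turn; the mean miss is 3.1 kcal/mol, and for 45% of the members the estimate comes within two kcal/mol. Without this reaction in the count the card's median, its estimate, is 29.9 kcal/mol. This reaction's own calculation finds a barrier of 32.2 kcal/mol. Against the card's middle eight tenths this barrier lies inside the span. By 2.3 kcal/mol the estimate is too low: a miss smaller than the card's mean error, 3.1 kcal/mol. At the saddle point, eight of ten of the card's reactions show C4-C9 at 2.09 Å to 2.18 Å; estimate 2.12 Å, calculation 2.10 Å.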